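Methoxy member: `CO[C:2]1=[CH:9][C@H:8](c2ccccc2)[N:6]=[N:3][CH2:5]1>>CO[C:2](/[CH:9]=[CH:8]/c1ccccc1)=[CH2:5].[N:6]#[N:3]`

Cyanomethyl member: `N#CC[C:2]1=[CH:9][C@@H:8](c2ccccc2)[N:6]=[N:3][CH2:5]1>>N#CC[C:2](/[CH:9]=[CH:8]/c1ccccc1)=[CH2:5].[N:6]#[N:3]`

As drawn, from left to right, either reaction is a retro-Diels-Alder loss of dinitrogen from a 3,6-dihydropyridazine to a diene.

One group is swapped on C2: the methoxy member carries a methoxy group there, bound through its oxygen, and the cyanomethyl member carries a cyanomethyl group, bound through its methylene carbon, with the cyano group on that carbon. The rest of the drawing goes for both members. Each reactant is a six-membered ring with two adjacent nitrogens. Going round it: C2, C9, C8, N6, N3, C5. As drawn, the ring has one double bond at C9-C2 and another at N3-N6. C5 is a methylene carbon, and C8 bears one hydrogen and a phenyl group.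

Two bonds break: C8-N6 and C5-N3. That frees the two nitrogens from the carbon chain, and N3-N6 ends up as the triple bond of dinitrogen. The drawing joins no pair of atoms that were apart. Along the carbons the double bonds shift: C9-C2 drops to a single bond, C8-C9 rises to a double bond, and C2-C5 rises to a double bond.

The changed group stands on C2, and C2 keeps both its ring neighbours, C5 and C9, from reactant to product. It stands next to C5, which loses its bond to N3, and two bonds away from C8, which loses its bond to N6. The products are dinitrogen and an open-chain diene running C5, C2, C9, C8, with the phenyl group on C8 and the methoxy or cyanomethyl group on C2.

The two barriers have the same kind of zero: the reactant at its lowest located minimum; all barriers here come from one level, B3LYP-D3(BJ)/def2-SVP, in the gas phase; two barriers that lie 1.0 kcal/mol or less apart count as too close to call; one set of geometries, from B3LYP-D3(BJ)/def2-SVP, serves both kinds of energy, and the harmonic frequencies come from there too; a zero-point-corrected energy holds the electronic energy and the zero-point energy of the harmonic vibrations.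

In electronic energy one finds a barrier of 8.3 kcal/mol for the methoxy member and of 7.5 kcal/mol for the cyanomethyl member: 0.8 kcal/mol apart, and so too close to call.

In the zero-point-corrected energy the barrier is 6.7 kcal/mol for the methoxy member and 5.6 kcal/mol for the cyanomethyl member: the two lie 1.1 kcal/mol apart, and the cyanomethyl member has the lower barrier.

With the change of the kind of energy the methoxy member's barrier moves by -1.6 kcal/mol and the cyanomethyl member's by -1.9 kcal/mol; with its sign, as the cyanomethyl member's barrier less the methoxy member's, the gap reads -0.8 kcal/mol and then -1.1 kcal/mol: a move of 0.3 kcal/mol.

Taking the counted pairs of the class together, 315 pairs of 253 reactions, the sizes of the moves have these medians: 1.8 kcal/mol for a barrier, 0.1 kcal/mol for a gap; for eight of ten gaps the move is 0.3 kcal/mol or less; among the 144 pairs with a called gap in electronic energy the order is the same in the zero-point-corrected energy for 131, the other way round for none and too close to call for 13; the count takes in this pair too.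

As for a further pair of this class, carry the gap over from electronic energy to the zero-point-corrected energy unchanged and allow 0.3 kcal/mol, which covers eight cases of ten; a barrier by itself moves by 1.8 kcal/mol in the median, at least twice as far as a gap (0.1 kcal/mol); how true the harmonic treatment is lies outside these numbers.

Here the gap moves by 0.3 kcal/mol, which is within the allowance of 0.3 kcal/mol; too close to call in electronic energy, the pair's order is called in the zero-point-corrected energy: the cyanomethyl member has the lower barrier.

How often such an estimate holds was counted on some computed cases of the class; for further cases it may hold less often.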